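As drawn in `C[C:8](C)=[N+:7]([C:3](=O)O)[CH2-:1]>>C[C:8](C)=[N:7][CH2:1][C:3](=O)O`, the positively charged N7 carries three groups: the methylene end C1 with the negative charge, the carboxylic acid carbon C3, and C8, which is double-bonded to N7 and bears two methyl groups. The steps of one class all share one pattern of changing bonds between the same elements; in this step a carbon-carbon bond forms and a carbon-nitrogen bond breaks; the members are steps that start from one molecule, taken from a public data set and computed anew. In the steps of one class the same bonds change and the same ones share an atom; the members have at most 10 non-hydrogen atoms. The reactant is a neutral molecule with its two formal charges on adjacent atoms. C1 bears two hydrogens beside its bond to N7. C3 bears a carbonyl oxygen and a hydroxyl oxygen, and its remaining bond runs to N7. The new bond C1-C3 forms between the negatively charged methylene carbon and the carboxylic acid carbon. C3-N7 breaks at the positively charged nitrogen. At the saddle point the reacting atoms C1, C3 and N7 form a ring of three atoms, and C8 lies outside it. The product `C[C:8](C)=[N:7][CH2:1][C:3](=O)O` is an uncharged imine: C1 now bears the carboxylic acid group, N7 and two hydrogens, and N7 bears C1 and C8 alone. The two barriers are taken from the minimum at the reactant end of the path; one level serves throughout, B3LYP-D3(BJ)/def2-SVP in the gas phase, for geometries and harmonic frequencies too; in this class one molecule passes through the saddle point. A barrier with zero-point energy is the electronic barrier plus the change in the energy that vibrations retain at absolute zero. -1.8 kcal/mol: that is the correction of this step, whose barrier is 23.7 kcal/mol in electronic energy and 21.9 kcal/mol with zero-point energy. In the 135 steps counted for this class the median correction is -1.7 kcal/mol, four in five from -2.8 kcal/mol to -1.0 kcal/mol; this step's correction lies inside that range. To estimate a further step of this class, take 1.7 kcal/mol off its electronic barrier and expect to be within 1.1 kcal/mol, as for at least four in five counted steps. What the median correction gives here, 22.0 kcal/mol, misses the computed 21.9 kcal/mol by 0.1 kcal/mol: inside the margin.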